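`[CH2:7]=[NH+:5][CH2-:1].Fc1cccc([C:9]#[CH:3])c1`

Student: Which atoms change their bonds in this step, and how far is its reaction energy corrected?

Tutor: The ring in which the bonds change has five atoms, C1, N5, C7, C3 and C9, and they stand in this reaction: `[CH2:7]=[NH+:5][CH2-:1].Fc1cccc([C:9]#[CH:3])c1>>Fc1cccc([C:9]2=[CH:3][CH2:7][NH:5][CH2:1]2)c1`. As drawn, from left to right, this step is a 1,3-dipolar cycloaddition of an azomethine ylide to an alkyne. On the left, `[CH2:7]=[NH+:5][CH2-:1]` is a chain of three heavy atoms. C7 is a methylene end, doubly bonded to N5; N5 carries one hydrogen and the formal positive charge; C1 is the other methylene end and carries the formal negative charge. The second molecule, `[CH:3]#[C:9]c1cccc(F)c1`, is a terminal alkyne: C3 bears its one hydrogen, and C9 bears a benzene ring with a fluorine meta to the alkyne. On the right stands `Fc1cccc([C:9]2=[CH:3][CH2:7][NH:5][CH2:1]2)c1`, a single neutral molecule whose five-membered ring holds N5. C7-C3 forms between the methylene end C7 and the hydrogen-bearing alkyne carbon, and C1-C9 forms between the methylene end C1 and the aryl-bearing alkyne carbon. No bond breaks in the drawing. C7-N5 drops to a single bond, and C3-C9 drops to a double bond inside the new ring. The formal charges on N5 and C1 are absent from the product, where N5 is an amine nitrogen.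

Throughout this class two molecules become one; the two reaction energies told here are taken between the separate, relaxed molecules of the two sides, as the product side's energy less the reactant side's; geometries, harmonic frequencies and energies are all computed at B3LYP-D3(BJ)/def2-SVP in the gas phase. In electronic energy the reaction energy is -83.7 kcal/mol, with zero-point energy -77.7 kcal/mol: this step's correction comes to +6.0 kcal/mol. Every vibration keeps some energy even at absolute zero, its zero-point energy; two molecules end as one, so free motion has turned into further vibrations, and the product side holds more zero-point energy. For the 22,029 computed steps of whatever class in which two molecules become one, the largest with 28 non-hydrogen atoms, around a median of +4.5 kcal/mol, four in five of the corrections lie from +3.4 kcal/mol to +5.6 kcal/mol; for a similar step of a class not counted here: add 4.5 kcal/mol to its electronic reaction energy; margin 1.1 kcal/mol. That margin comes from the classes counted, most of them cycloadditions, and holds less often outside them. The 482 steps counted for this class have their median correction at +4.8 kcal/mol, and four in five of the corrections lie between +4.2 kcal/mol and +5.8 kcal/mol; this step lies over that range. On a further step of the class the estimate of the reaction energy with zero-point energy is its electronic reaction energy plus 4.8 kcal/mol, give or take 1.0 kcal/mol, as far as that range reaches from the median; the two margins come from how far the corrections scatter; the error of the level itself is in neither. The coarser rule, worked on this step, gives -79.2 kcal/mol where the calculation has -77.7 kcal/mol: 1.5 kcal/mol apart, outside the coarser rule's margin of 1.1 kcal/mol. The class's rule yields -83.7 kcal/mol plus 4.8 kcal/mol, that is -78.9 kcal/mol, and leaves 1.2 kcal/mol to the computed -77.7 kcal/mol: outside the class's margin of 1.0 kcal/mol; of the two the class's rule lands nearer.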